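The forecaster's first thought went to what the drawing joins to what. `CC[C:7]#[N+:2][O-:4].C[C:1](C1CC1)=[CH2:8]>>CC[C:7]1=[N:2][O:4][CH2:8][C@:1]1(C)C1CC1`. The step drawn here, read from left to right, is a 1,3-dipolar cycloaddition of a nitrile oxide to an alkene. Partner A is `CC[C:7]#[N+:2][O-:4]`, which bears N2, O4 and C7, and partner B is `[CH2:8]=[C:1](C)C1CC1`, which bears C1 and C8.

What can be read off the drawing alone? C7 carries an ethyl group and stands in a triple bond to N2. N2 bears a formal positive charge and O4 a formal negative one. C1 carries a methyl group and a cyclopropyl group, and C8 is a methylene end. The bonds C7-C1 and O4-C8 form, C7-N2 drops to a double bond, and C1-C8 drops to a single bond. The product `CCC1=NOC[C@]1(C)C1CC1` holds a new ring of five atoms.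

What might the approach of the two molecules look like? The forecaster reasoned that both new bonds would form in one concerted event. It expected the carbon-carbon bond to be the shorter of the two at the transition state. The forecaster argued that the cyclopropyl group could carry developing positive character through its bent bonds. To the forecaster, this made the alkene electron rich, and C7 should reach C1 first. It expected the two groups on C1 to push the transition state a little later on the carbon-carbon side. The forecaster inferred one value for each forming length.

How high should the barrier be? The forecaster reasoned from the barriers of alkyl nitrile oxides on unactivated alkenes. It judged that the two groups on C1 would raise the barrier somewhat, and that the electron-rich alkene would partly offset this. The forecaster concluded with one figure.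

Where on the path should the transition state stand? The forecaster thought that trading a pi bond and a dipole for two new bonds would make the step strongly exothermic. It concluded that the transition state should be early.

Now the calculation, and the forming bonds come up for answer. The calculation places C7-C1 at 2.21 Å at the transition state. The forecast of 2.20 Å for C7-C1 turned out 0.01 Å too short, which counts as a hit. On the oxygen side stands O4-C8 at 2.27 Å. The forecast of 2.30 Å for O4-C8 turned out 0.03 Å too long, which counts as a hit. For scale, the path ends with C7-C1 at 1.53 Å at the product end of the path and O4-C8 at 1.43 Å.

What energies belong to the step? The level is ωB97M-V/def2-TZVP//B3LYP-D3(BJ)/def2-SVP in the gas phase, the energies are given in electronic energy and a barrier is counted from the separated molecules, unless something else is named. Between the two ends of the step lies a reaction energy of -46.6 kcal/mol at ωB97M-V/def2-TZVP//B3LYP-D3(BJ)/def2-SVP in the gas phase, in electronic energy, between the separate, relaxed molecules of the two sides.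

How is the climb shared between the two partners? The 20.6 kcal/mol of electronic energy to distort partner A, the 7.1 kcal/mol of electronic energy to distort partner B and the electronic interaction energy of -15.0 kcal/mol between them add up to the barrier of 12.7 kcal/mol in electronic energy above the separated molecules at B3LYP-D3(BJ)/def2-SVP in the gas phase. The electronic distortion energy of partner B at B3LYP-D3(BJ)/def2-SVP in the gas phase, 7.1 kcal/mol, is smaller than that of partner A, 20.6 kcal/mol.

Now the height of the barrier itself. One set of structures, the saddle point and the minima on both sides as optimised at B3LYP-D3(BJ)/def2-SVP, gives a barrier in electronic energy above the separated molecules in the gas phase of 12.7 kcal/mol at B3LYP-D3(BJ)/def2-SVP, 15.6 kcal/mol at B3LYP-D3(BJ)/def2-TZVP, 18.1 kcal/mol at M06-2X/6-311+G(d,p), 13.1 kcal/mol at PBE0-D3(BJ)/def2-SVP and 17.3 kcal/mol at ωB97M-V/def2-TZVP. The blind forecast of 14.0 kcal/mol for the barrier in electronic energy above the separated molecules at ωB97M-V/def2-TZVP//B3LYP-D3(BJ)/def2-SVP in the gas phase turned out 3.3 kcal/mol too low.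

One question remains: how far along the path does the saddle point stand? The charges are IAO charges and the bond orders are of Wiberg's kind, in the IAO basis, at B3LYP-D3(BJ)/def2-SVP. The bond order of C7-C1 at the transition state, 0.30, and that of O4-C8, 0.26, are about the same. Counted over the whole path, C7-C1 stands at 32% of its change in bond order at the transition state, and O4-C8 stands at 27% of its change in bond order. On average the two forming bonds stand at 29% of their change in bond order. The bonds of the old skeleton show a C7-N2 bond order of 2.10, a C1-C8 bond order of 1.58 and an N2-O4 bond order of 1.38. The blind forecast that the transition state would be early holds: this is an early transition state.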